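`O[C@H]1[C@@H](O[C@@H]([C@H]1O)[C@H](NC(=O)[C@@H](N)c1[c:1]c(sc1)OC[CH:3]=[CH2:8])C(O)=O)n1c(=O)[nH]c(=O)cc1`

Two groups flank C1, the radical carbon of the thiophene ring, in the reaction `O[C@H]1[C@@H](O[C@@H]([C@H]1O)[C@H](NC(=O)[C@@H](N)c1[c:1]c(sc1)OC[CH:3]=[CH2:8])C(O)=O)n1c(=O)[nH]c(=O)cc1>>[C@H]1(O[C@@H]([C@H]([C@H]1O)O)[C@@H](C(O)=O)NC(=O)[C@@H](N)c1[c:1]2[CH2:8][CH:3]COc2sc1)n1ccc(=O)[nH]c1=O`. On one side, the ring carbon next to C1 carries the ether oxygen of the allyl group, and that same ring carbon is bonded to the ring sulfur. On the other side, the neighbouring ring carbon carries the side chain with its amino group and its amide link to the sugar-bearing amino acid. C1 itself has no hydrogen. From the ether oxygen, the allyl group runs through a methylene group to C3, which is double-bonded to the terminal C8.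

In kind, the step is a six-membered ring closure by an aryl radical on an allyl group.

Which bonds change? C8-C1 forms, joining the terminal carbon of the allyl group to the thiophene ring. C8-C3 turns into a single bond, and the product is drawn with its unpaired electron on C3. The drawn structures show no bond breaking.

What does the double bond look like in the reactant? It shows C8-C3 measuring 1.32 Å at the reactant end.

How wide is the gap between C8 and C1 at the saddle point, and how long is the double bond there? The computed structure has C8-C1 of length 2.36 Å in the transition structure, alongside a C8-C3 distance of 1.34 Å at the saddle.

And what do these two bonds look like once the ring has closed? The product has C8-C1 measuring 1.51 Å at the product end of the path, alongside a C8-C3 distance of 1.48 Å at the product end of the path.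

What is the barrier, and where does the step finish? For the energies, barriers count from the minimum on the reactant side, in gas-phase free energy (298 K and 1 atm, low modes treated after Grimme). Behind the structures and energies stands the neural network potential OrbMol v2. The calculation gives this ring closure a barrier of 6.2 kcal/mol. For the step as a whole, it gives a -38.8 kcal/mol reaction energy, between the two end minima. The barrier is that of a single initial conformer. The potential aims to copy ωB97M-V with def2-TZVPD.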